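Put yourself where the forecaster stood. It could see the structures, the bonds that change, the level, the medium and what was asked, and it saw no number of the calculation. Here is the step as drawn: `COC[N:3]=[N+:7]=[N-:8].C/[CH:5]=[CH:9]\[N+](=O)[O-]>>COC[N:3]1[N:7]=[N:8][C@H:5](C)[C@@H:9]1[N+](=O)[O-]`.

The step drawn here, read from left to right, is a 1,3-dipolar cycloaddition of an azide to an alkene.

Partner A is `COC[N:3]=[N+:7]=[N-:8]`, which bears N3, N7 and N8, and partner B is `C/[CH:5]=[CH:9]\[N+](=O)[O-]`, which bears C5 and C9. What can you read off these structures? N3 carries the methoxymethyl group and N8 is the open end of the azide. C9 carries the nitro group and C5 carries the methyl group. N3-C9 and N8-C5 form, so a ring of five atoms closes through N3, N7, N8, C5 and C9.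

What would you make of that with no computer at hand? The forecaster reasoned that N3 should be the nucleophilic end of the azide. It reasoned that N8 should be the electrophilic end. The forecaster mistakenly expected the nitro group to make C9 the electrophilic carbon of the alkene, when that group in fact makes the far carbon, C5, the electrophilic one. It also expected that group to lower the accepting orbital of the alkene and narrow the frontier gap. The forecaster judged that the barrier should come from that gap and from the cost of bending the azide and pyramidalizing both alkene carbons. Having taken C9 for the electrophilic carbon, the forecaster thought that the polarization of both partners should make N3-C9 the shorter contact and N8-C5 the longer one. The forecaster pictured both new bonds as still long and the ring as still open. It expected the azide and the alkene to have distorted appreciably by then. It concluded that the transition state would be central.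

Now to the calculation. The path has a single stage. How long are the two new contacts at the saddle point? The optimised structure has N3-C9 at 2.08 Å at the transition state.

The forecast of 2.15 Å for N3-C9 turned out 0.07 Å too long, which counts as a hit.

The second contact stands at N8-C5 at 2.07 Å.

The forecast of 2.35 Å for N8-C5 turned out 0.28 Å too long.

Set side by side, N3-C9 at the transition state, 2.08 Å, and N8-C5, 2.07 Å, are about the same. Where does the closed ring end up? The path finishes with N3-C9 at 1.42 Å at the product end of the path and N8-C5 at 1.48 Å.

Charges are IAO charges and bond orders are Wiberg bond orders in the IAO basis, at B3LYP-D3(BJ)/def2-SVP. How far have the two new bonds come? The saddle point shows N3-C9 with a bond order of 0.35 at the transition state and N8-C5 with a bond order of 0.41. The other ring bonds show N3-N7 with a bond order of 1.43, C9-C5 with a bond order of 1.44 and N7-N8 with a bond order of 2.07. Measured along the whole path, N3-C9 has made 34% of its change in bond order, and N8-C5 has made 42% of its change in bond order. On average the two forming bonds stand at 38% of their change in bond order. The blind forecast that the transition state would be central does not hold: this is an early transition state.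

What about the energies? Unless something else is named, barriers are counted from the separated molecules and given in electronic energy, in the gas phase, at ωB97M-V/def2-TZVP//B3LYP-D3(BJ)/def2-SVP. Over the whole step the calculation gives a reaction energy of -35.3 kcal/mol at ωB97M-V/def2-TZVP//B3LYP-D3(BJ)/def2-SVP in the gas phase, in electronic energy, between the separate, relaxed molecules of the two sides. Now take the climb apart. Reshaping the azide comes at an electronic distortion energy of partner A of 24.7 kcal/mol at B3LYP-D3(BJ)/def2-SVP in the gas phase. The alkene needs an electronic distortion energy of partner B of 9.3 kcal/mol at B3LYP-D3(BJ)/def2-SVP in the gas phase. Against these two costs stands an electronic interaction energy of -20.7 kcal/mol between the two distorted partners at the transition state at B3LYP-D3(BJ)/def2-SVP in the gas phase. The 24.7 kcal/mol of electronic energy to distort partner A, the 9.3 kcal/mol of electronic energy to distort partner B and the electronic interaction energy of -20.7 kcal/mol between them add up to the barrier of 13.3 kcal/mol in electronic energy above the separated molecules at B3LYP-D3(BJ)/def2-SVP in the gas phase. How high is the climb at the reference level? The answer is a barrier of 19.8 kcal/mol at ωB97M-V/def2-TZVP//B3LYP-D3(BJ)/def2-SVP in the gas phase, in electronic energy, above the separated molecules.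

The blind forecast of 18.0 kcal/mol for the barrier in electronic energy above the separated molecules at ωB97M-V/def2-TZVP//B3LYP-D3(BJ)/def2-SVP in the gas phase turned out 1.8 kcal/mol too low, which counts as a hit.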